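`CS[C:5](=[S:6])[O:3][c:9]1ccc(C(=O)N(C)C)cc1`

Let us start with what the drawing gives us. C5 carries three groups: a methylthio group, the doubly bonded sulfur S6 and the oxygen O3. O3 links C5 to C9, a carbon of the benzene ring, and the dimethylamide group stands para to C9 on that ring. Here is the step as drawn: `CS[C:5](=[S:6])[O:3][c:9]1ccc(C(=O)N(C)C)cc1>>CS[C:5]([S:6][c:9]1ccc(C(=O)N(C)C)cc1)=[O:3]`.

As drawn, from left to right, this step is a 1,3 shift of an aryl group from oxygen to sulfur in O-aryl thiono compounds.

Reading across the arrow, C9-S6 forms and C9-O3 breaks. On the C5 side, O3-C5 rises to a double bond and C5-S6 drops to a single bond. All of this has to pass through a saddle point, and we have that saddle point and the minima on both sides as optimised at B3LYP-D3(BJ)/def2-SVP. Every other level on the board today is a single point on those same structures.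

So we have two questions. What does the climb to the saddle point come to, and what is the energy of the product against the reactant? And how far do those numbers differ from one level to the next?

Unless something else is named, an energy here is an electronic energy at B3LYP-D3(BJ)/def2-SVP in the gas phase and a barrier is counted from the reactant at its lowest located minimum.

For the climb, the calculation finds a barrier that comes to 39.9 kcal/mol in electronic energy above the reactant at its lowest located minimum at B3LYP-D3(BJ)/def2-SVP in the gas phase. Setting product against reactant, we have a -13.1 kcal/mol reaction energy in electronic energy between the reactant and the product, each at its lowest located minimum at B3LYP-D3(BJ)/def2-SVP in the gas phase.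

Next comes a second basis set, on the same structures. Here the saddle point stands at a barrier that comes to 37.7 kcal/mol in electronic energy above the reactant at its lowest located minimum at B3LYP-D3(BJ)/def2-TZVP//B3LYP-D3(BJ)/def2-SVP in the gas phase. The two ends of the step show a -15.5 kcal/mol reaction energy in electronic energy between the reactant and the product, each at its lowest located minimum at B3LYP-D3(BJ)/def2-TZVP//B3LYP-D3(BJ)/def2-SVP in the gas phase. Set against B3LYP-D3(BJ)/def2-SVP, B3LYP-D3(BJ)/def2-TZVP//B3LYP-D3(BJ)/def2-SVP lowers the barrier, counted from the reactant at its lowest located minimum, by 2.2 kcal/mol; both barriers are in electronic energy in the gas phase.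

Then we write up a second functional, again as a single point on those structures. The saddle point now comes out with a barrier that comes to 41.8 kcal/mol in electronic energy above the reactant at its lowest located minimum at ωB97X-D/def2-TZVP//B3LYP-D3(BJ)/def2-SVP in the gas phase. For the two ends of the step we note a -15.1 kcal/mol reaction energy in electronic energy between the reactant and the product, each at its lowest located minimum at ωB97X-D/def2-TZVP//B3LYP-D3(BJ)/def2-SVP in the gas phase. Set against B3LYP-D3(BJ)/def2-SVP, ωB97X-D/def2-TZVP//B3LYP-D3(BJ)/def2-SVP raises the barrier, counted from the reactant at its lowest located minimum, by 1.9 kcal/mol; both barriers are in electronic energy in the gas phase.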